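The question is how high the barrier of `c1(oc(c([c:7]([O-:5])c1)Sc1ccccc1)=O)-c1ccccc1.[CH2:9]([Cl:8])C(NC)=O>>C([CH2:9][O:5][c:7]1c(Sc2ccccc2)c(oc(c1)-c1ccccc1)=O)(NC)=O.[Cl-:8]` lies and how long O5-C9 and C9-Cl8 are at the transition state.

The forecaster reasoned that the oxygen anion O5 would be a weak nucleophile. It reasoned that the charge of O5 would be spread through the ring into the lactone carbonyl, and it assumed that the sulfur substituent on the neighbouring carbon would stabilise that charge further. The forecaster inferred that this anion should react less readily than a simple alkoxide or an ordinary phenoxide. The forecaster judged the chloroacetamide to be activated by its amide carbonyl. It thought that this carbonyl should lower the carbon-chlorine antibonding orbital. The forecaster reasoned that the anion and the polar amide should attract each other strongly, and it concluded that the electronic energy of the transition state should lie close to that of the separated partners. Joining two species into one should cost free energy at standard pressure, and the forecaster concluded that this cost and the poor nucleophile would fix the barrier. The forecaster judged chloride to be only a moderately good leaving group. It expected the carbon-chlorine bond to be stretched well beyond its normal length and the new bond from O5 to C9 to be far longer than in a finished ether.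

As drawn, O5 bears the formal negative charge of the substrate and is bonded to C7 of a six-membered ring. In the chloroacetamide, C9 is bonded to Cl8 and to the amide carbon. O5-C9 forms and C9-Cl8 breaks.

The drawing shows an SN2 attack on an alkyl halide by an aryloxide.

Now the height of the barrier. A neural network potential named OrbMol v2 produced the energies and geometries. Counting starts at the separate molecules, with gas-phase free energy (low modes after Grimme, 298 K, 1 atm), save where noted. The calculation arrives at a barrier that comes to 23.9 kcal/mol. The blind forecast of 16.0 kcal/mol for the barrier lies 7.9 kcal/mol under the calculated value. One initial conformer lies behind the barrier.

Next come the bonds themselves. GFN2-xTB supplied both the charges and the Wiberg bond orders. The computed structure has O5-C9 with a bond order of 0.41 at the saddle, C9-Cl8 with a bond order of 0.42 and C7-O5 with a bond order of 1.37.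

For the lengths, the ether linkage of the drawn product has O5-C9 measuring 1.43 Å at the path's product end. Beside it stands O5-C9 at 1.93 Å at the saddle point. The guess of 1.93 Å for O5-C9 is exactly the calculated value. On the side of the leaving chloride, the chloroacetamide has C9-Cl8 of length 1.79 Å at the start of the path. The calculation then has C9-Cl8 at 2.32 Å in the transition structure. The forecast of 2.20 Å for C9-Cl8 is 0.12 Å shorter than the calculated value. The potential was trained to match ωB97M-V with def2-TZVPD.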